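`C[CH2:8][OH:9].FC(F)[C:5](c1ccc(Br)cc1)=[O:7]`

C5 is a carbonyl carbon: it carries O7 by a double bond, a difluoromethyl group on one side and a phenyl ring with bromine in the para position on the other. C8 carries a methyl group, the hydrogen H8 and the hydroxyl oxygen O9, and O9 in turn carries the hydrogen H9. The reaction as drawn is `C[CH2:8][OH:9].FC(F)[C:5](c1ccc(Br)cc1)=[O:7]>>C[CH:8]=[O:9].FC(F)[C@@H:5](c1ccc(Br)cc1)[OH:7]`.

The step drawn here, read from left to right, is an uncatalysed transfer of two hydrogens from an alcohol to a carbonyl group.

H8 moves from C8 to C5 and H9 moves from O9 to O7. So H8-C5 and H9-O7 form, while H8-C8 and O9-H9 break. C8-O9 rises to a double bond and C5-O7 drops to a single bond. The alcohol partner ends as an aldehyde and the ketone ends as a secondary alcohol.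

From these structures alone the forecaster reasoned that the barrier would be set by two bonds breaking and two forming in one passage with nothing to assist them. It reasoned that the difluoromethyl group next to C5 would make that carbon a good hydride acceptor. The forecaster argued that C5 would have to pyramidalize first, so H8-C8 should change before H8-C5. The forecaster expected a transition state roughly midway because it judged the overall energy change to be close to neutral. A single concerted stage was expected because the shift of H9 should merely accompany that of H8.

The path can now be followed from the reactant end. Unless the sentence names something else, read every energy as electronic energy at B3LYP-D3(BJ)/def2-SVP in the gas phase and every barrier as measured from the complex of the two partners. By bond order is meant the Wiberg bond order in the IAO basis, by charge the IAO charge.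

Where does the transition state lie? The transition state comes at 48% of the stretch of the path in which the bonds change. H8 stands between C8 and C5 there, and H9 stands between O9 and O7: 48% into the stretch of the path in which the bonds change, the electronic energy at B3LYP-D3(BJ)/def2-SVP in the gas phase stands at 29.6 kcal/mol above the complex of the two partners; H8-C5 is 1.33 Å long (bond order 0.46), H9-O7 is 1.21 Å long (0.42), H8-C8 is 1.35 Å long (0.45), O9-H9 is 1.17 Å long (0.46). The blind forecast that the transition state would be central holds: at the transition state the four forming and breaking bonds stand, on average, at 50% of their change in bond order; under 40% counts as early and over 60% as late, so it is central; the per cent of the stretch measures something else, the place on the way.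

How high is the climb to this saddle point? The calculation gives a barrier of 33.6 kcal/mol at ωB97M-V/def2-TZVP//B3LYP-D3(BJ)/def2-SVP in the gas phase, in electronic energy, above the complex of the two partners. Beside it stands a barrier of 29.6 kcal/mol at B3LYP-D3(BJ)/def2-SVP in the gas phase, in electronic energy, above the complex of the two partners. The blind forecast of 41.0 kcal/mol for the barrier in electronic energy above the complex of the two partners at B3LYP-D3(BJ)/def2-SVP in the gas phase was 11.4 kcal/mol too high.

Do the bonds change together or one after the other? H8-C5, H9-O7, H8-C8 and O9-H9 are about equally far along at the transition state. The blind forecast that H8-C8 would change before H8-C5 along the path stays open: the calculation does not settle it. For the shape of the path as a whole, the forecast that the path would run in one stage holds: along the path the bonds change in one stage.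

Next come H8 and H9 again, this time beside C5 and O7: 98% into the stretch of the path in which the bonds change, the electronic energy at B3LYP-D3(BJ)/def2-SVP in the gas phase stands at 12.6 kcal/mol above the complex of the two partners; H8-C5 is 1.10 Å long (bond order 0.85), H9-O7 is 0.98 Å long (0.76), H8-C8 is 1.81 Å long (0.07), O9-H9 is 1.67 Å long (0.10).

From the point at 98% of that stretch the energy has 14.4 kcal/mol yet to fall to the minimum at the product end of the path. The step as a whole carries a -1.8 kcal/mol reaction energy at B3LYP-D3(BJ)/def2-SVP in the gas phase, in electronic energy, between the minima at the two ends of the path.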